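`Cc1ccccc1NC(=O)C[S:3][c:9]1nnc[cH:5][c:6]1-[c:10]1[cH:2]ccc2ccc[cH:7][c:4]21`

Your question starts with a pyridazine ring and a naphthalene, held together by the single bond C6-C10, with C10 on the naphthalene beside the fusion atom C4; C9 of the pyridazine carries sulfur S3, and from S3 a chain runs through a methylene and an amide to a benzene ring bearing a methyl group: `Cc1ccccc1NC(=O)C[S:3][c:9]1nnc[cH:5][c:6]1-[c:10]1[cH:2]ccc2ccc[cH:7][c:4]21`. You asked what it costs to swing the naphthalene round that bond. The step is a biaryl-type turn through the plane. Before we read anything, a word on where the figures come from. Behind geometries and energies stands a neural network potential named OrbMol v2. Now look at the atoms on either side of the bond. Around C6-C10, C9 bears a sulfur substituent, C5 bears a hydrogen, C4 belongs to a fused ring and C2 bears a hydrogen. Follow the naphthalene as it swings. Going through the plane brings C9 past C2 and C5 past C4. The drawing leaves you some questions. How far out of the plane do the rings stand at the start and at the finish? Does the bond itself stretch on the way? Does the angle at C10 open? Which atoms meet on each edge, and how tight is each meeting? What does the whole passage cost? Take the shape first. The twist about C6-C10 is about 75° in the form it leaves, 8° in the transition structure and about 80° in the form it reaches. The torsion angle C9-C6-C10-C4 is 168° at the transition state. Then the bond and the angle. C6-C10 is 1.49 Å at all three points. The angle C6-C10-C4 moves from 120° in the form it leaves to 125° at the transition state and to 120° in the form it reaches. Now the meetings at the crossing. On the edge where C9 faces C2, the closest contact at the transition state is S3···H2 at 2.21 Å. On the edge where C5 faces C4, the closest contact at the saddle point is H5···H7 at 1.71 Å. Then a note on the calculation, before the energies. The potential stands in for ωB97M-V/def2-TZVPD. With that in hand, here is the bookkeeping. Energies are gas-phase electronic energy, counted from the starting minimum. Getting through demands a climb of 21.1 kcal/mol to the saddle point. The path was followed from a single starting conformer. End minus start is 0.5 kcal/mol, too little to call one the lower. Keep the other route in mind as well. Only this passage was computed, not the one that brings C9 past C4.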